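The question is which bonds change in `[CH2:1]=[N+:9]=[N-:2].C/[N:3]=[CH:6]/CC(F)(F)F>>C[N:3]1[N:2]=[N:9][CH2:1][C@@H:6]1CC(F)(F)F` and how high the barrier of this step stands. The step drawn here, read from left to right, is a 1,3-dipolar cycloaddition of a diazo compound to an imine.

Two bonds have to be made, C1-C6 and N2-N3, and the drawing shows no bond that has to be broken outright. C1-N9 drops to a single bond, and C6-N3 drops to a single bond. N9-N2 is drawn as a double bond on both sides of the arrow.

The diazo compound is diazomethane, `[CH2:1]=[N+:9]=[N-:2]`, a chain of three heavy atoms. C1 carries two hydrogens and a double bond to N9, N9 carries a formal positive charge and a double bond to N2, and N2 is the terminal atom with a formal negative charge. The imine `C/[N:3]=[CH:6]/CC(F)(F)F` has its double bond between N3 and C6 and is drawn as the E isomer. N3 carries a methyl group. C6 carries one hydrogen and a methylene group, and that methylene group bears the trifluoromethyl group. Each new bond links a terminal atom of the diazo chain to one end of the imine double bond: C1 to C6, N2 to N3. N9 receives no new partner.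

At the saddle point the reacting atoms C1, N9, N2, N3 and C6 form a ring of five atoms.

The product `C[N:3]1[N:2]=[N:9][CH2:1][C@@H:6]1CC(F)(F)F` holds a new five-membered ring, and both formal charges are gone. N3 now bears three single bonds, to the methyl group, N2 and C6. C6 is a stereocentre, drawn with one configuration, and bears its hydrogen, its side chain, N3 and C1.

In this class two molecules meet at the saddle point; level, geometries and harmonic frequencies: B3LYP-D3(BJ)/def2-SVP, gas phase; both barriers count from the separated molecules. Vibrations keep half a quantum each even at absolute zero: the zero-point energy; its change on the way to the saddle point goes into the barrier. 16.5 kcal/mol in electronic energy, 18.6 kcal/mol with zero-point energy: a correction of +2.1 kcal/mol. In the 54 reactions counted for this class the median correction is +1.7 kcal/mol, four in five from +1.2 kcal/mol to +2.1 kcal/mol. What to try on a further reaction of the class: add 1.7 kcal/mol, allow a margin of 0.5 kcal/mol; at least four cases in five stayed inside that. This reaction's own sum, 18.2 kcal/mol, misses the computed 18.6 kcal/mol by 0.4 kcal/mol: inside the margin.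

How often such an estimate holds was counted on some computed cases of the class; for further cases it may hold less often.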